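Student: What exactly changes in this step, atom by atom?

Tutor: Let us take it from the drawing: `CC(C)(c1ccccc1F)[CH:8]=[O+:3][BH3-:9]>>CC(C)(c1ccccc1F)[CH2:8][O:3][BH2:9]`. The step drawn here, read from left to right, is a hydride shift from boron to carbon in the Lewis adduct of a borane and a carbonyl compound. Start with the groups at the reacting atoms. C8 carries one hydrogen of its own and is bonded to a carbon that bears two methyl groups and a phenyl ring, and that ring has a fluorine on the ring carbon next to the point of attachment. O3 stands between C8 and B9, joined to C8 by a double bond and to B9 by a single bond, with a formal plus charge. B9 carries three hydrogens, one of them H9, and a formal minus charge. The reactant is the adduct of borane with the aldehyde whose carbonyl carbon is C8. H9 passes from B9 to C8: B9-H9 breaks and H9-C8 forms. C8-O3 drops to a single bond. In the product C8 is a methylene carbon holding two hydrogens, B9 has two hydrogens, and O3 and B9 are neutral. The product is an alkoxyborane, with O3 linking that methylene carbon to boron.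

Barriers are told in electronic energy, at B3LYP-D3(BJ)/def2-SVP; each barrier stands above the reactant at its lowest located minimum; a solvent model enters by single points alone, on the geometries optimised in the gas phase. From a conductor-like polarizable continuum model of acetonitrile to the SMD (solvation model based on density) continuum model of acetonitrile this step's barrier goes from 18.3 kcal/mol to 18.8 kcal/mol, a shift of +0.5 kcal/mol with the change of model. Among the steps counted for the class, 257 in all, the shifts centre on a median of +0.6 kcal/mol, with eight of ten inside +0.3 kcal/mol to +0.8 kcal/mol; this step belongs to those counted and lies within that span. Turning to a further step of this class, its barrier in the conductor-like model of acetonitrile plus 0.6 kcal/mol stands for the one in the SMD model of acetonitrile; the margin that goes with the estimate is 0.3 kcal/mol, the span's greatest distance from the median; the margin is as wide as the shift scatters in the class and says nothing of a model's accuracy. On the present step 18.3 kcal/mol plus 0.6 kcal/mol comes out at 18.9 kcal/mol; the calculation in the SMD model of acetonitrile gives 18.8 kcal/mol; the two lie 0.1 kcal/mol apart, inside the margin; without the 0.6 kcal/mol of the rule the gap is 0.5 kcal/mol.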